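For the step `CO[C@@H:5](C)[CH2:1][O:3][C:4](C)=[O:2]>>CO[C:5](C)=[CH2:1].C[C:4](=[O:3])[OH:2]`, how high is the barrier at the level that supplied the geometry, what do three other levels give on the same structures, and by how much does each of them differ from the geometry's own level?

The bonds come straight from the drawing. H5-O2 forms, H5-C5 breaks and C1-O3 breaks. C5-C1 rises to a double bond. O3-C4 gains double-bond character, and C4-O2 drops to a single bond. Atom by atom, the ester has its carbonyl oxygen O2 on C4, and C4 is joined through O3 to the methylene end C1. C1 is bonded to C5, the carbon that bears H5, the methoxy group and a methyl group. On the right of the arrow stand two molecules: an alkene with the methoxy group and the methyl group on C5, and an acid in which O3 is the carbonyl oxygen and O2 carries the former H5.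

As drawn, from left to right, this step is an ester pyrolysis (syn elimination of an acid from a carboxylic or carbonic ester).

At the saddle point the reacting atoms form a ring of six atoms. That saddle point and the minima on both sides were optimised at B3LYP-D3(BJ)/def2-SVP. Every other level in this answer is a single point on those structures.

Three questions stay open. How high is the barrier at the geometry's own level? How high is it at each single point? And how far does each single point stand from the geometry's own level?

Here the level is B3LYP-D3(BJ)/def2-SVP in the gas phase, energies are told in electronic energy and a barrier is measured from the reactant at its lowest located minimum, save where something else is named. To reach the saddle point, the reactant has to cross a 51.3 kcal/mol barrier in electronic energy above the reactant at its lowest located minimum at B3LYP-D3(BJ)/def2-SVP in the gas phase.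

Three single points come next. The opening one gives a 62.1 kcal/mol barrier in electronic energy above the reactant at its lowest located minimum at M06-2X/6-31G(d)//B3LYP-D3(BJ)/def2-SVP in the gas phase. The second one gives a 58.6 kcal/mol barrier in electronic energy above the reactant at its lowest located minimum at M06-2X/6-311+G(d,p)//B3LYP-D3(BJ)/def2-SVP in the gas phase. The third one gives a 58.7 kcal/mol barrier in electronic energy above the reactant at its lowest located minimum at M06-2X/def2-TZVP//B3LYP-D3(BJ)/def2-SVP in the gas phase.

What separates the two sides of the arrow? For the structures as optimised, the calculation has a reaction energy that comes to 11.9 kcal/mol in electronic energy between the separate, relaxed molecules of the two sides at B3LYP-D3(BJ)/def2-SVP in the gas phase. The opening single point has a reaction energy that comes to 17.2 kcal/mol in electronic energy between the separate, relaxed molecules of the two sides at M06-2X/6-31G(d)//B3LYP-D3(BJ)/def2-SVP in the gas phase. The second one has a reaction energy that comes to 10.1 kcal/mol in electronic energy between the separate, relaxed molecules of the two sides at M06-2X/6-311+G(d,p)//B3LYP-D3(BJ)/def2-SVP in the gas phase. The third one has a reaction energy that comes to 9.5 kcal/mol in electronic energy between the separate, relaxed molecules of the two sides at M06-2X/def2-TZVP//B3LYP-D3(BJ)/def2-SVP in the gas phase.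

That leaves the shifts in the barrier, taken in the same order. For the opening single point, from B3LYP-D3(BJ)/def2-SVP to M06-2X/6-31G(d)//B3LYP-D3(BJ)/def2-SVP the barrier, counted from the reactant at its lowest located minimum, rises by 10.8 kcal/mol; both barriers are in electronic energy in the gas phase. For the second one, from B3LYP-D3(BJ)/def2-SVP to M06-2X/6-311+G(d,p)//B3LYP-D3(BJ)/def2-SVP the barrier, counted from the reactant at its lowest located minimum, rises by 7.3 kcal/mol; both barriers are in electronic energy in the gas phase. For the third one, from B3LYP-D3(BJ)/def2-SVP to M06-2X/def2-TZVP//B3LYP-D3(BJ)/def2-SVP the barrier, counted from the reactant at its lowest located minimum, rises by 7.4 kcal/mol; both barriers are in electronic energy in the gas phase.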